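`O=[C:3]=[CH:6]Cl.c1ccc(CC[CH:5]=[O:8])cc1>>O=[C:3]1[C@H:6](Cl)[C@H:5](CCc2ccccc2)[O:8]1`

`O=[C:3]=[CH:6]F.c1ccc(CC[CH:5]=[O:8])cc1>>O=[C:3]1[C@H:6](F)[C@H:5](CCc2ccccc2)[O:8]1`

Read from left to right, both reactions drawn here are of one class: each is a [2+2] cycloaddition of a ketene with a carbonyl compound to a beta-lactone.

The two structures differ at one position: C6 of the ketene carries a chlorine atom in the chloro member and a fluorine atom in the fluoro member. The rest of the two drawings is identical. In each ketene, C3 stands in the middle of the chain, doubly bonded to its own oxygen and to C6, and C6 bears one hydrogen beside the halogen. The partner in both reactions is an aldehyde: C5 is its carbonyl carbon, O8 its carbonyl oxygen, and a two-carbon chain joins C5 to a phenyl ring. Two bonds form, C6-C5 and C3-O8, and none breaks. C6-C3 drops to a single bond, and C5-O8 drops to a single bond. The halogen therefore sits directly on an atom that gains a bond, and it stays there in the product. Each product is a beta-lactone, with a four-membered ring of three carbons and one oxygen. That ring runs C3, C6, C5, O8; C3 keeps its oxygen as a carbonyl group, and C5 carries the chain with the phenyl ring.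

The numbers compared are electronic energies in the gas phase; the zero of both barriers is the separated molecules; no lower barrier is named where the two lie within 1.0 kcal/mol; one set of geometries, from B3LYP-D3(BJ)/def2-SVP, serves both levels.

The chloro member's barrier stands at 22.3 kcal/mol and the fluoro member's at 16.2 kcal/mol at B3LYP/def2-SVP: the fluoro member has the lower barrier, by 6.1 kcal/mol.

The barriers at B3LYP-D3(BJ)/def2-SVP are 12.7 kcal/mol for the chloro member and 7.6 kcal/mol for the fluoro member; the gap is 5.1 kcal/mol, and the lower barrier is the fluoro member's.

Going from B3LYP/def2-SVP to B3LYP-D3(BJ)/def2-SVP, the barrier of the chloro member moves by -9.6 kcal/mol, that of the fluoro member by -8.6 kcal/mol; with its sign, as the fluoro member's barrier less the chloro member's, the gap reads -6.1 kcal/mol and then -5.1 kcal/mol: a move of 1.0 kcal/mol.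

Over 461 counted pairs, made of 357 reactions of this class, the same change of level moves a barrier by 5.6 kcal/mol in the median and a pair's gap by 0.7 kcal/mol, sizes without sign; eight of ten gaps move by 1.4 kcal/mol or less; among the 356 pairs with a called gap at B3LYP/def2-SVP the order is the same at B3LYP-D3(BJ)/def2-SVP for 318, the other way round for 1 and too close to call for 37; the count takes in this pair too.

When a further pair of the class is taken up, the gap at B3LYP/def2-SVP carries over to B3LYP-D3(BJ)/def2-SVP as it is, within 1.4 kcal/mol in eight cases of ten; a barrier by itself moves by 5.6 kcal/mol in the median, at least twice as far as a gap (0.7 kcal/mol); what is counted is what the change of level does to a pair's gap, not the error of either level.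

The gap of this pair moves by 1.0 kcal/mol, which lies within the 1.4 kcal/mol that covers eight cases of ten; the fluoro member has the lower barrier at B3LYP/def2-SVP and at B3LYP-D3(BJ)/def2-SVP alike: the order holds.

How often such an estimate holds was counted on some computed cases of the class; for further cases it may hold less often.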